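Which bonds change in the step `CS[C:10]1=[CH:3][C@@H:5]2[O:4][C:6](=O)[C@@:11]1(Cl)[CH:7]=[CH:9]2>>O=[C:6]=[O:4].CS[c:10]1[c:11](Cl)[cH:7][cH:9][cH:5][cH:3]1`, and how high is its barrier? In the reactant `CS[C:10]1=[CH:3][C@H:5]2[CH:9]=[CH:7][C@:11]1(Cl)[C:6](=O)[O:4]2`, the bridgehead carbon C11 carries a chlorine atom and sits next to C10, which carries a methylthio group; C11 is also bonded to the carbonyl carbon C6. The other bridgehead, C5, carries a hydrogen atom and is bonded to the ester oxygen O4. As drawn, from left to right, this step is a retro-Diels-Alder loss of carbon dioxide from the bicyclic adduct of a 2-pyrone and an alkyne. Three bridges link C11 and C5: the ester bridge of C6 and O4, the alkene bridge of C10 and C3, and the alkene bridge of C7 and C9. Two bonds break: C11-C6 and C5-O4. The ester bridge leaves as carbon dioxide, in which O4-C6 rises to a double bond beside the carbonyl group of C6. The two alkene bridges and the bridgeheads make up a new benzene ring of six carbons, with the chlorine atom on C11 beside the methylthio group on C10 and a ring hydrogen on C5. The geometries come from B3LYP-D3(BJ)/def2-SVP; the barriers, electronic energies in the gas phase, count from the reactant at its lowest located minimum. This step's barrier reads 12.9 kcal/mol at B3LYP/def2-SVP and 12.6 kcal/mol at B3LYP-D3(BJ)/def2-SVP, a move by -0.3 kcal/mol. Of its class 357 steps are computed alike: for them that move has a median of -0.4 kcal/mol, and eight of ten lie between -0.7 kcal/mol and -0.1 kcal/mol: this step lies inside that span. The barrier at B3LYP-D3(BJ)/def2-SVP of a next step computed alike is estimated by its barrier at B3LYP/def2-SVP with the class's median added, give or take 0.3 kcal/mol: eight of ten or more of the counted steps lay inside. Left as it stands, this step's 12.9 kcal/mol at B3LYP/def2-SVP lies 0.3 kcal/mol from its barrier at B3LYP-D3(BJ)/def2-SVP; the sum with the median, 12.5 kcal/mol, is 0.1 kcal/mol off, within the allowance. The 357 steps counted include this step.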